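`COc1cccc([C:8]([CH2:1][CH2:6][CH:3]=[CH2:7])=[CH2:4])c1`

Let me read the drawing. C8 carries an aryl group, a benzene ring with a methoxy group meta to the point of attachment. C8 is also double-bonded to the methylene C4 and single-bonded to the methylene C1. C1 is joined to the methylene C6. C6 is joined to C3, and C3 is double-bonded to the terminal methylene C7. So the chain runs C4, C8, C1, C6, C3, C7. Only hydrogens sit on those five atoms beside C8. Here is the step as drawn: `COc1cccc([C:8]([CH2:1][CH2:6][CH:3]=[CH2:7])=[CH2:4])c1>>COc1cccc([C:8](=[CH2:1])[CH2:4][CH2:7][CH:3]=[CH2:6])c1`.

As drawn, from left to right, this step is a Cope rearrangement.

The molecules on the two sides of this step are the same, though atoms have changed places: the step is degenerate.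

I commit to the bonds. C7-C4 forms. C6-C1 breaks. C8-C4 drops to a single bond, and so does C7-C3. C1-C8 rises to a double bond, and so does C3-C6. In the calculation the reacting atoms form a ring of six atoms, in a chair.

Next, the forecast from the structures alone. The forecaster reasoned that the aryl group on C8 would share in the partial unsaturation there. It reasoned that the barrier should therefore lie under that of the unsubstituted parent. The forecaster reasoned that identical ends should place the transition state in the centre. The forecaster expected the two bond changes to run together, because one cyclic shift would couple them. The forecaster judged the aryl group too weak to split the step into separate events, so the path should run in one stage.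

Now I need energies. Unless the sentence names something else, read every energy as electronic energy at B3LYP-D3(BJ)/def2-SVP in the gas phase and every barrier as measured from the minimum at the reactant end of the path. I also need bond orders. The bond orders are of Wiberg's kind, in the IAO basis.

I hold on to C7-C4 and C6-C1 along the path. At 1% of the stretch of the path in which the bonds change, the electronic energy at B3LYP-D3(BJ)/def2-SVP in the gas phase is 10.3 kcal/mol above the minimum at the reactant end of the path, with C7-C4 at 2.59 Å (bond order 0.06), C6-C1 at 1.58 Å (0.95).

Where does the transition state lie? The transition state lies at 51% of the stretch of the path in which the bonds change. I read C7-C4 and C6-C1 again there. At 51% of the stretch of the path in which the bonds change, the electronic energy at B3LYP-D3(BJ)/def2-SVP in the gas phase is 30.0 kcal/mol above the minimum at the reactant end of the path, with C7-C4 at 1.79 Å (bond order 0.68), C6-C1 at 1.80 Å (0.66). On its position, the blind forecast that the transition state would be central holds: judged by how far the bond changes have come at the transition state, 51% on average (under 40% early, over 60% late), the transition state is central; the per cent of the stretch says where it lies on the way, which is another measure.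

I turn to the height of the climb. One value is a barrier of 36.4 kcal/mol above the minimum at the reactant end of the path, in electronic energy at ωB97M-V/def2-TZVP//B3LYP-D3(BJ)/def2-SVP in the gas phase. The other value is a barrier of 30.0 kcal/mol above the minimum at the reactant end of the path, in electronic energy at B3LYP-D3(BJ)/def2-SVP in the gas phase. The blind forecast of 29.0 kcal/mol for the barrier in electronic energy above the minimum at the reactant end of the path at B3LYP-D3(BJ)/def2-SVP in the gas phase lies 1.0 kcal/mol under the calculated value and counts as a hit.

Do C7-C4 and C6-C1 change together, or one after the other? The blind forecast that the two bonds would change together along the path does not hold: along the path C6-C1 lags behind C7-C4. I take each bond on its own. C7-C4 has made half of its change by 41% of the stretch of the path in which the bonds change, and C6-C1 has made half of its change by 60% of that stretch.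

Then the stages: the blind forecast that the path would run in one stage holds: the path runs in one stage.

At 51% of the stretch of the path in which the bonds change, the path is not yet at its end: the energy there lies 29.9 kcal/mol above the minimum at the product end of the path. I am left with a reaction energy that comes to 0.1 kcal/mol between the minima at the two ends of the path, in electronic energy at B3LYP-D3(BJ)/def2-SVP in the gas phase.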